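Here is the step, `O=[CH:1][CH2:2]O.N[C:4](O)=[O:6]>>N[C:4](O)([O:6][CH:1]=O)[CH2:2]O`: you have to make C2-C4 and C1-O6 and break C2-C1. What changes in this step is this: a carbon-carbon bond forms, a carbon-oxygen bond forms, a carbon-carbon bond breaks and a carbon-oxygen double bond becomes a single bond; the class of this step holds steps that start from two molecules, taken from a public data set and computed anew, that share one pattern of such changes with it. The class takes in which changing bonds share an atom and leaves out all else in a structure; in size the members go up to 10 non-hydrogen atoms. What are the two molecules? One is glycolaldehyde, where C1 is the aldehyde carbon, with its carbonyl oxygen and a hydrogen, and C2 is a methylene carbon bearing a hydroxyl group. The other is carbamic acid, where C4 carries an amino group, a hydroxyl group and the doubly bonded O6. Where does the cut fall? C2-C1 is the one carbon-carbon bond of glycolaldehyde, and breaking it parts the methylene carbon from the aldehyde carbon. And the carbonyl group of the acid? C4-O6 drops to a single bond. At the saddle point C1, C2, C4 and O6 form a ring of four atoms. What is new in the product? C4 now bears four single bonds, to nitrogen, to its hydroxyl oxygen, to O6 and to C2, and C2 brings its hydroxyl group with it. O6 bridges C4 and C1. C1 is now the carbon of a formate ester group. Geometries from B3LYP-D3(BJ)/def2-SVP; on them electronic energies in the gas phase, barriers from the separated molecules. 68.8 kcal/mol at B3LYP/def2-SVP, 62.9 kcal/mol at B3LYP-D3(BJ)/def2-SVP: this step's barrier moves by -5.9 kcal/mol between the two. Among the 73 steps of its class computed alike the median move is -5.4 kcal/mol; between -7.3 kcal/mol and -4.3 kcal/mol lie eight of ten: this step lies inside that span. What to allow for on a next step of this class computed alike: 1.9 kcal/mol around the barrier at B3LYP/def2-SVP with the class's median added, as in eight of ten or more of these steps. This step's own barriers, 68.8 kcal/mol at B3LYP/def2-SVP and 62.9 kcal/mol at B3LYP-D3(BJ)/def2-SVP, differ by 5.9 kcal/mol; once the median is added the distance is 0.5 kcal/mol (the sum: 63.4 kcal/mol): within the allowance. The 73 steps counted include this step.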